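How high is the barrier between these two molecules? I write them down: `c1(c(O)cc(c([C@]2(O)COc3cc(O)c(CC=C(C)C)c(O)c3C2=O)c1)O)C(C)(C)[CH:9]=[CH2:1].C1(CCCCC1)[C:6]#[N+:5][O-:7]>>C1CC(CCC1)[C:6]1=[N:5][O:7][C@@H:9]([CH2:1]1)C(C)(c1c(cc(c(c1)[C@]1(C(=O)c2c(cc(c(CC=C(C)C)c2O)O)OC1)O)O)O)C`

As drawn, the step is a cycloaddition of a nitrile oxide to a terminal alkene.

I read the left side. The substrate carries a vinyl group, C9 double-bonded to C1. C1 is the methylene end. C9 bears one hydrogen and is joined to a quaternary carbon with two methyl groups. That carbon stands on a benzene ring with two hydroxyl groups. The substrate has another carbon-carbon double bond, in a side chain, and that one carries two methyl groups. The drawn step leaves it alone.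

Now the cyclohexyl nitrile oxide. Its reacting atoms are a chain of three: C6, N5, O7. C6 bears the cyclohexyl ring. N5 has a formal plus charge and O7 a formal minus charge.

Next, the bonds. C1-C6 forms. C9-O7 forms. So the methylene end joins the carbon of the nitrile oxide, and its oxygen joins the other alkene carbon. C1-C9 falls to a single bond. C6-N5 is drawn triple on the left and double on the right. The product holds a new five-membered ring. C9 is a stereocentre in the product. Both energies and geometries were taken from OrbMol v2, which is a neural network potential. The potential imitates ωB97M-V with def2-TZVPD. Energies and geometries both include a correction from a small network taught on similar steps at the potential's target DFT level.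

I take the open questions one at a time. How far apart are the new bonding partners at the transition state? The calculation shows 2.18 Å for C1-C6 and 2.35 Å for C9-O7 at the transition state. And in the finished ring? There I find C1-C6 measuring 1.50 Å in the path's last minimum and C9-O7 at 1.45 Å at the path's end.

How much bonding do those pairs share at the saddle point? Here Wiberg bond orders and charges are those of GFN2-xTB. I read a C1-C6 bond order of 0.25 at the transition state and a C9-O7 bond order of 0.17.

What about the bonds of the reactants? They stand at a C1-C9 bond order of 1.71 at the saddle point, a C6-N5 bond order of 2.12 and an N5-O7 bond order of 1.35.

Which molecule gives electrons? I check both partners. In the calculation, the substrate has given up electron density at the transition state, and the cyclohexyl nitrile oxide has taken up electron density at the saddle point.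

Only now do I turn to energy.

Here, barriers count from the separated molecules, in gas-phase electronic energy.

So I return to my question. For the climb, the computation gives a barrier that comes to 7.5 kcal/mol. The path began from one initial conformer.

One thing remains: where does the step stop? The computed step has an energy of reaction of -56.3 kcal/mol between the separate, relaxed molecules of both sides.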